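Which bonds between the labelled atoms are made and which are broken in `C[C:3]1=[CH:7][CH2:2][O:4][S@:9](=O)[CH2:8]1>>C[C:3]([CH:7]=[CH2:2])=[CH2:8].O=[S:9]=[O:4]`, and what stands on each side?

As drawn, from left to right, this step is a retro-hetero-Diels-Alder loss of sulfur dioxide from a sultine to a diene.

C8-S9 and C2-O4 break, and no two atoms that are apart in the reactant become bonded. The reactant is a six-membered ring running C3, C7, C2, O4, S9, C8 and back to C3. C3 carries a methyl group and is double-bonded to C7, which carries one hydrogen. C2 and C8 are methylene carbons. S9 is a stereocentre: besides its single bonds to O4 and C8, it bears a further oxygen through a double bond. The product side holds two molecules. One is the open-chain diene: C8-C3 rises to a double bond, C7-C2 rises to a double bond, and C3-C7 drops to a single bond. The other is sulfur dioxide, where O4-S9 rises to a double bond.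

The geometries come from B3LYP-D3(BJ)/def2-SVP and stay the same at both levels; a reaction energy is the difference between the separate, relaxed molecules of the two sides; electronic energies in the gas phase are used throughout.

This step's reaction energy reads 12.0 kcal/mol at M06-2X/def2-TZVP and 9.5 kcal/mol at ωB97M-V/def2-TZVP; that is a shift of -2.5 kcal/mol.

Within the class, over 326 counted steps, the shift has its median at -2.0 kcal/mol; -2.5 kcal/mol to -1.1 kcal/mol holds eight of ten; this step is among those counted and lies at the lower end of that span.

For a further step of this class, its reaction energy at M06-2X/def2-TZVP less 2.0 kcal/mol stands for the one at ωB97M-V/def2-TZVP, allowing 0.9 kcal/mol, as far as that span reaches from the median; what the margin covers is the shift's spread among the counted steps, not the error of either level.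

This step by the rule: 12.0 kcal/mol less 2.0 kcal/mol comes to 10.0 kcal/mol, where ωB97M-V/def2-TZVP gives 9.5 kcal/mol; 0.5 kcal/mol apart, inside the margin.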